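Student: How far does the barrier of this proton shift differ from one level of theory to the next?

Tutor: Let us look at the molecule before any energy. The reactant is `C/C(CO)=[N:2]/[OH:3]`. A carbon atom carries a methyl group and a hydroxymethyl group, and it is joined by a double bond to N2. N2 is joined to O3, and O3 carries H3. N2 and O3 are direct neighbours, and the hydrogen sits on one of them.

In the product, `C[C+](CO)[NH:2][O-:3]`, the former H3 stands on N2. As drawn, O3 now has a formal negative charge and the carbon next to N2 a formal positive charge, with a single bond between that carbon and N2. The methyl group and the hydroxymethyl group remain where they were. The list of bonds is brief: O3-H3 breaks, and N2-H3 forms. The hydrogen moves from one atom to the atom beside it, and the skeleton of heavy atoms stays connected as it was.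

That leaves three things open. How high is the barrier for such a shift between neighbouring atoms? What does the product with its separated formal charges cost against the reactant? And how do both numbers differ when the level changes while the structures are kept?

A word on conventions is needed before the energies: the level is B3LYP-D3(BJ)/def2-SVP in the gas phase and the energies are given in electronic energy, unless something else is named; a barrier is counted from the minimum at the reactant end of the path. The saddle point and the two minima were optimised there, and every other level is a single point on those structures.

For the hydrogen shift the optimisation level yields a barrier of 52.4 kcal/mol in electronic energy above the minimum at the reactant end of the path at B3LYP-D3(BJ)/def2-SVP in the gas phase. The product end of the path comes with a 5.5 kcal/mol reaction energy in electronic energy between the minima at the two ends of the path at B3LYP-D3(BJ)/def2-SVP in the gas phase.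

Now the single points, one after another. The result is a barrier of 52.3 kcal/mol in electronic energy above the minimum at the reactant end of the path at B3LYP/def2-SVP//B3LYP-D3(BJ)/def2-SVP in the gas phase, along with a 5.7 kcal/mol reaction energy in electronic energy between the minima at the two ends of the path at B3LYP/def2-SVP//B3LYP-D3(BJ)/def2-SVP in the gas phase. For the hydrogen shift, at B3LYP-D3(BJ)/def2-SVP, in electronic energy, the D3(BJ) dispersion term moves the barrier, counted from the minimum at the reactant end of the path, by 0.1 kcal/mol, which counts as about the same.

Next comes another level by name. Here the computed values are a barrier of 54.7 kcal/mol in electronic energy above the minimum at the reactant end of the path at M06-2X/def2-TZVP//B3LYP-D3(BJ)/def2-SVP in the gas phase and a 9.3 kcal/mol reaction energy in electronic energy between the minima at the two ends of the path at M06-2X/def2-TZVP//B3LYP-D3(BJ)/def2-SVP in the gas phase. Against the level of the geometry, going from B3LYP-D3(BJ)/def2-SVP to M06-2X/def2-TZVP//B3LYP-D3(BJ)/def2-SVP, in electronic energy in the gas phase, raises the barrier, counted from the minimum at the reactant end of the path, by 2.3 kcal/mol.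

The remaining level gives a barrier of 54.5 kcal/mol in electronic energy above the minimum at the reactant end of the path at ωB97M-V/def2-TZVP//B3LYP-D3(BJ)/def2-SVP in the gas phase, and for the two ends of the path a 9.6 kcal/mol reaction energy in electronic energy between the minima at the two ends of the path at ωB97M-V/def2-TZVP//B3LYP-D3(BJ)/def2-SVP in the gas phase. As for the shift, going from B3LYP-D3(BJ)/def2-SVP to ωB97M-V/def2-TZVP//B3LYP-D3(BJ)/def2-SVP, in electronic energy in the gas phase, raises the barrier, counted from the minimum at the reactant end of the path, by 2.1 kcal/mol.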